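How close do the two carbons of the new ring bond stand at the transition state of this closure, and what does the closure cost? The reaction as drawn is `c1cc(CCOc2c(-c3n(ncc3Br)C)[c:9]c(N(C[CH:4]=[CH2:6])C(Nc3ccc(Cl)cc3)=O)cc2)ccc1>>c1c(c(n(n1)C)-c1[c:9]2c(ccc1OCCc1ccccc1)N(C(Nc1ccc(cc1)Cl)=O)C[CH:4][CH2:6]2)Br`. The reaction is a six-membered ring closure by an aryl radical onto an allyl group.

In the reactant, C9 is the radical carbon of the benzene ring. Its two ring neighbours bear a nitrogen and a brominated methylpyrazole ring, and the carbon next to the pyrazole-bearing one carries a phenylethoxy group. The nitrogen holds the allyl group, in which C4 is the inner alkene carbon and C6 the terminal methylene, and also a urea carbonyl that bears a chlorophenyl amino group. One bond forms, C6-C9. The product holds a new six-membered ring fused to the benzene ring. C6-C4 turns into a single bond, and the radical centre in the product is C4.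

Two questions follow from these drawings. How far apart are C6 and C9 in the transition structure? And what length does C6-C4 have there, set beside the reactant and the product? The new bond appears as C6-C9 at 2.37 Å at the saddle point and C6-C9 at 1.51 Å at the path's end. The alkene bond appears as C6-C4 at 1.32 Å at the path's reactant end, C6-C4 at 1.34 Å at the saddle and C6-C4 at 1.49 Å at the product end.

What, then, is the energy of this closure? Behind both energies and geometries stands a neural network potential named OrbMol v2. For the energies that come next, the measure is gas-phase electronic energy, from the minimum on the reactant side. The calculation yields a 2.5 kcal/mol barrier. For the step as a whole, the computed balance is a -40.7 kcal/mol reaction energy between the two end minima. The path began from one starting conformer. The potential stands in for ωB97M-V in def2-TZVPD.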